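Let us begin at the reactant end of the path, before any bond has started to change. Here is the step as drawn, with its reacting atoms labelled: `CC(=O)c1ccc([C@@H:6]([CH3:7])[O:3][CH:4]=[O:8])cc1>>CC(=O)c1ccc([CH:6]=[CH2:7])cc1.[O:3]=[CH:4][OH:8]`. The step drawn here, read from left to right, is an ester pyrolysis (syn elimination of an acid from a carboxylic or carbonic ester).

What do you have on the left? One molecule, an ester of formic acid. Take the alcohol side of it. There stands C6, a carbon with four different neighbours: one hydrogen, the methyl carbon C7, the ester oxygen O3 and a benzene ring. Para to C6 on that ring sits an acetyl group, and it stands unchanged on both sides of the arrow. Now take the acid side. O3 is joined to C4, and C4 bears one hydrogen and the carbonyl oxygen O8.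

Which hydrogen moves? H7, one of the three hydrogens of the methyl group at C6. Where does it go? To O8, the carbonyl oxygen of the formyl group.

Now count the changes. H7-O8 forms. H7-C7 breaks, and C6-O3 breaks. That makes one bond forming and two breaking. Three other bonds change their order: C7-C6 rises to a double bond, O3-C4 rises to a double bond, and C4-O8 drops to a single bond.

What do you have on the right? Two molecules. In the one, C6 and C7 make up a vinyl group on the benzene ring, with the acetyl group para to it. C6 bears the ring and one hydrogen, and C7 is a methylene end. C6 has three neighbours on the right, and its stereocentre is gone. The other molecule is formic acid. Watch the two oxygens here. O8 enters as the carbonyl oxygen and leaves as the hydroxyl oxygen carrying H7. O3 enters as the ester oxygen on C6 and leaves as the carbonyl oxygen.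

Which atoms take part? Six of them: H7, O8, C4, O3, C6 and C7. At the saddle point these reacting atoms form a ring of six atoms, and you can read it round in the order C7, H7, O8, C4, O3, C6.

How far a bond has come means the share that it has made of its change in Wiberg bond order between the path's two ends; energies are electronic, at B3LYP-D3(BJ)/def2-SVP, in the gas phase, counted from the minimum at the reactant end of the path. This step's barrier is 41.5 kcal/mol and its reaction energy +8.9 kcal/mol. The saddle point has H7-O8 at 1.40 Å (bond order 0.30), H7-C7 at 1.26 Å (bond order 0.54) and C6-O3 at 2.17 Å (bond order 0.26). At the saddle point the three forming and breaking bonds have come 51% of their way on the mean; its class, 208 steps computed alike, has a median of 53%, with eight of ten from 50% to 55%: this step lies at the lower edge of that span, within a point of its end. Of these steps the half with a reaction energy of +8.8 kcal/mol or under has its saddle points at a median of 52%, the other half at 53%: within a point of each other: in this class the two halves do not part; this step is of the more uphill half. Three classes computed alike, in the order of their median reaction energies, each with that median and with the median of how far the bonds have come at its saddle points: 127 steps of the kind a 1,2-shift of hydrogen in a singlet carbene: -55.2 kcal/mol, 48%; 53 steps of the kind a [2+2] cycloaddition of a ketene with an alkene to a cyclobutanone: -28.4 kcal/mol, 41%; this step's own class, 208 steps: +8.8 kcal/mol, 53%. Eight of ten or more of the steps of this step's class keep within 3 points of its median; allow for as much on a next step of the class.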